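How high is the barrier to turning one ring against the other in each of these two molecules? The answer starts at the drawing, with the bond that carries the motion. Case A is drawn first: `C[c:3]1cc(C(=O)O)[c:2]([CH3:6])[n:7]1-[c:4]1[c:5](F)c(C2CC2)cc[cH:8]1`. Case B follows: `C[c:11]1c(/C=C2\SC(=O)NC2=O)c[c:15]([CH3:12])[n:14]1-[c:17]1[c:10]([C:13](F)(F)F)ccc[cH:16]1`.

In both drawings the moving bond runs from the nitrogen of a five-membered aromatic ring to a carbon of a six-membered aromatic ring. Each nitrogen sits between two ring carbons that carry a methyl group apiece, and each benzene ring has a hydrogen on one carbon beside the moving bond. That much is alike. The difference at the moving part lies on the remaining carbon beside that bond: a single fluorine atom in case A, a trifluoromethyl group in case B. Further out, case A carries a carboxylic acid group on the carbon next to C2 and a cyclopropyl ring on the carbon next to C5. Case B carries, on the carbon next to C11, a double bond leading to a second five-membered ring that holds sulfur, nitrogen and two carbonyl groups. More than the nearest groups differs between them. In each the step is a turn about the single bond between two aromatic rings, through the point where they lie in one plane.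

What do the energies below rest on? Barriers are gas-phase electronic energies above the starting form. OrbMol v2 is a neural network potential trained on ωB97M-V/def2-TZVPD energies and forces; each barrier comes from one starting conformer only. One saddle point was located for each; other ways were not computed.

Take the first drawing, with its fluorine. Next to the axis of case A, C5 bears a fluorine, C8 bears a hydrogen, C2 bears a methyl group and C3 bears a methyl group. Going through the plane brings C2 of case A past C8 and C3 past C5. How far does one ring swing against the other? Before the turn the twist of one ring against the other of case A is about 75°, at the saddle point 4°, after the turn about 75°. At the saddle point H6···H8 of case A is down to 1.86 Å. Crossing the plane takes a saddle point 24.8 kcal/mol above the start for case A. The two minima of case A lie 0.1 kcal/mol apart, too little to call one the lower.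

Now the second drawing. Around N14-C17 of case B, C15 bears a methyl group, C11 bears a methyl group, C10 bears a trifluoromethyl group and C16 bears a hydrogen. Going through the plane brings C15 of case B past C16 and C11 past C10. The motion takes a turn about C10-C13 of case B with it. The angle between the two ring planes of case B moves from about 90° through 16° at the saddle point to about 85°. H12···H16 of case B at 1.91 Å is the closest contact on its side at the saddle point. The same passage here requires a saddle point 39.5 kcal/mol above the start for case B. Start and end of case B differ by 0.0 kcal/mol and count as level.

Set side by side, the two answers give the final line. Case A passes over a barrier 14.7 kcal/mol lower than that of case B.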